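Take the reactant end of the path, where the drawing still shows the adduct with its old bonds in place. The whole step as drawn is `COC(OC)[N+:1]([B-:2](Cl)(Cl)[CH2:5][CH:9]=[CH2:6])=[CH2:3]>>COC(OC)[N:1]([B:2](Cl)Cl)[CH2:3][CH2:6][CH:9]=[CH2:5]`.

On the left, B2 carries two chlorines and an allyl chain, joined through C5, and it is also bonded to N1. The chain runs from C5 through C9 to C6, with its double bond between C9 and C6, so C6 is a free methylene end. N1 holds a double bond to the methylene carbon C3 and also bears the carbon with the two methoxy groups. As drawn, N1 has a formal plus charge and B2 a formal minus charge. On the right, those charges are gone, B2 keeps its two chlorines and N1, and the chain hangs on C3 through C6.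

The step drawn here, read from left to right, is a transfer of the allyl group from boron to the imine carbon within the adduct of an allylborane with an imine, over a ring of six, giving an aminoborane.

Reading the two sides against each other, C6-C3 forms and C5-B2 breaks. In the chain, C9-C5 rises to a double bond and C6-C9 drops to a single bond. N1-C3 also drops to a single bond. At the transition state the reacting atoms B2, N1, C3, C6, C9 and C5 form a ring of six, in the chair shape.

For the path that follows, unless something else is named, an energy here is an electronic energy at B3LYP-D3(BJ)/def2-SVP in the gas phase and a barrier is counted from the minimum at the reactant end of the path. Also, bond orders are Wiberg bond orders in the IAO basis.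

The two bonds to watch are C6-C3, the new one, and C5-B2, the old one. Where does the transition state lie? The transition state is reached at 36% of the stretch of the path in which the bonds change. For C6-C3 and C5-B2 at that spot, the point at 36% of the stretch of the path in which the bonds change has an electronic energy at B3LYP-D3(BJ)/def2-SVP in the gas phase of 3.1 kcal/mol above the minimum at the reactant end of the path, with 2.09 Å for C6-C3 (bond order 0.43), 1.74 Å for C5-B2 (0.71).

How high is the climb to it? The climb comes out as a barrier of 3.1 kcal/mol above the minimum at the reactant end of the path, in electronic energy at B3LYP-D3(BJ)/def2-SVP in the gas phase. Beside it stands a barrier of 5.9 kcal/mol above the minimum at the reactant end of the path, in electronic energy at ωB97M-V/def2-TZVP//B3LYP-D3(BJ)/def2-SVP in the gas phase.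

Which of the two bonds has come further at the saddle point? At the transition state, C6-C3 is further along than C5-B2.

Do the two bonds change together, or one after the other? Along the path C5-B2 lags behind C6-C3. In figures, C6-C3 has made half of its change by 41% of the stretch of the path in which the bonds change, and C5-B2 has made half of its change by 60% of that stretch. The path has a single stage.

Now turn to C5-B2 and C6-C3 once again, further down the path. For these two, the point at 75% of the stretch of the path in which the bonds change has an electronic energy at B3LYP-D3(BJ)/def2-SVP in the gas phase of 11.0 kcal/mol below the minimum at the reactant end of the path, with 1.59 Å for C6-C3 (bond order 0.92), 2.17 Å for C5-B2 (0.25).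

At 75% of that stretch the path is not yet at its end: the energy there lies 11.6 kcal/mol above the minimum at the product end of the path. The step shows a reaction energy that comes to -22.6 kcal/mol between the minima at the two ends of the path, in electronic energy at B3LYP-D3(BJ)/def2-SVP in the gas phase.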